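The bonds to be made and broken in this step carry their atom labels in the reaction as drawn: `NC(=O)[CH:1]=[CH2:6].Fc1c(F)c(F)c([C:9](=[O:5])[O:10][OH:7])c(F)c1F>>NC(=O)[C@H:1]1[CH2:6][O:7]1.Fc1c(F)c(F)c([C:9]([OH:5])=[O:10])c(F)c1F`. As drawn, from left to right, this step is an epoxidation of an alkene by a peracid (the Prilezhaev reaction). On the product side C6-O7, C1-O7 and H7-O5 are new bonds; O7-H7 and O7-O10 are gone. The left side holds two molecules. One is a terminal alkene, C1 double-bonded to C6, with an amide group on C1: `[CH2:6]=[CH:1]C(N)=O`. C1 carries the carbonyl carbon of that group and one hydrogen, and C6 is a methylene end with two hydrogens. The other is a peracid, `[O:5]=[C:9]([O:10][OH:7])c1c(F)c(F)c(F)c(F)c1F`, whose benzene ring bears five fluorine atoms and the peracid carbon C9. C9 has a double bond to O5 and a single bond to O10; O10 is joined to O7, and O7 carries H7. The right side also holds two molecules. One is an epoxide bearing the amide group, `NC(=O)[C@H:1]1[CH2:6][O:7]1`, a three-membered ring of two carbons and one oxygen, with its one stereocentre drawn in a single configuration. Its ring atoms are C1, C6 and O7, and C6-C1 drops to a single bond. The other is the carboxylic acid of the same fluorinated ring, `[O:10]=[C:9]([OH:5])c1c(F)c(F)c(F)c(F)c1F`. O7 passes from O10 to the two alkene carbons, and H7 passes from O7 to O5. C9-O5 drops to a single bond and O10-C9 rises to a double bond; O5 is the hydroxy oxygen of the acid and O10 its carbonyl oxygen. The comparison is of electronic energies in the gas phase; the geometries come from B3LYP-D3(BJ)/def2-SVP and stay the same at both levels; by reaction energy is meant the difference between the separate, relaxed molecules of the two sides. The reaction energy of this step is -55.5 kcal/mol at M06-2X/def2-TZVP, -51.5 kcal/mol at ωB97M-V/def2-TZVP: a shift of +4.0 kcal/mol. For this class (503 counted steps), the shift has a median of +3.1 kcal/mol, eight of ten from +2.5 kcal/mol to +3.8 kcal/mol; this step is among those counted and lies over that span. With a further step of this class in hand, the estimate of the reaction energy at ωB97M-V/def2-TZVP is the value at M06-2X/def2-TZVP plus 3.1 kcal/mol; the margin is 0.7 kcal/mol (how far the span above reaches from its median); the margin tells how well the one level can stand in for the other in this class, not how accurate either is. For this step the rule yields -55.5 kcal/mol plus 3.1 kcal/mol, that is -52.4 kcal/mol; at ωB97M-V/def2-TZVP the calculation gives -51.5 kcal/mol, 0.9 kcal/mol away, outside the margin.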